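Question: in the step `NC(N)(C[CH2:2][CH2:3][OH:6])[C:8](O)=[O:5]>>NC1(N)C[CH2:2][C:8]1(O)[OH:5].[O:6]=[CH2:3]`, which bonds change between which atoms, and how far and which way is the barrier of a step of this kind corrected? Answer: in `NC(N)(C[CH2:2][CH2:3][OH:6])[C:8](=[O:5])O`, the methylene carbon C3 carries the hydroxyl group O6-H6 and is joined to a second methylene carbon, C2, while the carboxylic acid carbon C8 carries the doubly bonded oxygen O5 and a hydroxyl group of its own. In this step, as in every member of its class, a carbon-carbon bond forms, a hydrogen-oxygen bond forms, a carbon-carbon bond breaks, a hydrogen-oxygen bond breaks, a carbon-oxygen single bond becomes a double bond and a carbon-oxygen double bond becomes a single bond; the members are steps that start from one molecule, all from two public data sets and recomputed here. The sorting looks at the changing bonds and at which of them share an atom, at nothing beyond in the molecule; the members hold up to 10 non-hydrogen atoms. The reactant is one open-chain molecule with a backbone of five carbons, C8 at one end and C3 at the other. Between C2 and C8 stand two carbons: a methylene carbon and the carbon that bears both amino groups and the carboxylic acid group. C2-C8 forms between the methylene carbon C2 and the acid carbon C8, and C3-C2 breaks on the other side of C2. O6-H6 breaks at the hydroxyl group on C3, and O5-H6 forms at the carbonyl oxygen of the acid. C3-O6 rises to a double bond, and C8-O5 drops to a single bond. At the saddle point the reacting atoms C2, C3, O6, H6, O5 and C8 form a ring of six atoms. The products are `NC1(N)C[CH2:2][C:8]1(O)[OH:5]` and `[CH2:3]=[O:6]`. The first holds a new four-membered carbon ring. In it C8 bears two hydroxyl groups, one of them O5-H6, and stands beside the carbon with the two amino groups. The second is formaldehyde, made of C3 and O6. B3LYP-D3(BJ)/def2-SVP for energies, geometries and harmonic frequencies alike, an ideal gas at 298.15 K and 1 atm; in this class one molecule passes through the saddle point, and barriers count from the minimum at the reactant end of the path. From electronic to Gibbs free energy a barrier adds three changes: zero-point energy, thermal enthalpy, and entropy times minus the temperature. This step's barrier is 80.7 kcal/mol in electronic energy and 75.2 kcal/mol in free energy: a correction of -5.5 kcal/mol. The entropy term alone comes to -0.3 kcal/mol: a single molecule keeps its translation and nearly all its rotation on the way to the saddle point. Counted over 162 of the class's steps, the correction has a median of -2.6 kcal/mol; the middle four fifths reach from -4.0 kcal/mol to -1.5 kcal/mol; the step told here lies under that range. With only the electronic barrier of a further step in hand: take off 2.6 kcal/mol, keep 1.4 kcal/mol as margin; at least four of five counted steps lay inside. Checked on this step itself: 78.1 kcal/mol from the rule, 75.2 kcal/mol from the calculation, a distance of 2.9 kcal/mol, outside the margin.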